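How far apart do the two barriers of one saddle point stand in this step, and what margin do I keep on a further step of its class?

Let us begin with the drawing: `COC(OC)[C:2]#[CH:8].C[S:6][OH:5]>>COC(OC)/[CH:2]=[CH:8]/[S@@:6](C)=[O:5]`. On the left stands the alkyne. Its carbon C2 is bonded to a carbon that carries two methoxy groups and one hydrogen, and the other alkyne carbon, C8, is the terminal one and carries a hydrogen of its own. Beside it stands the sulfenic acid, in which S6 carries a methyl group and O5, and O5 carries H5.

As drawn, from left to right, this step is a syn addition of a sulfenic acid to an alkyne over five centres, giving the vinyl sulfoxide.

The five centres are C2 and C8 of the alkyne and S6, O5 and H5 of the sulfenic acid. Two bonds form and one breaks. O5-H5 breaks and C2-H5 forms, at the alkyne carbon next to the methoxy-bearing carbon. C8-S6 forms at the terminal carbon. The triple bond between C2 and C8 is a double bond in the product, where C2 bears the former H5, C8 bears S6, and O5 is doubly bonded to S6.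

Both barriers start from the separated molecules; B3LYP-D3(BJ)/def2-SVP is the level of geometries, harmonic frequencies and energies alike; the gases are ideal, 1 atm each, 298.15 K; in this class two molecules meet at the saddle point.

A free energy of activation holds more than the electronic barrier: the changes in zero-point energy and thermal enthalpy, and the entropy change times minus the temperature.

The correction of +10.9 kcal/mol carries this step's electronic barrier, 6.7 kcal/mol, to the barrier in free energy, 17.6 kcal/mol.

Two molecules become one unit at the saddle point, so free motion turns into vibration: the entropy term alone comes to +12.7 kcal/mol.

338 of this class's steps give a median correction of +10.7 kcal/mol; their middle four fifths span +9.4 kcal/mol to +12.2 kcal/mol; the step told here lies inside that range.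

For a further step of the class: its electronic barrier plus 10.7 kcal/mol, margin 1.5 kcal/mol: enough in at least four of five counted steps.

Tried on this step: 6.7 kcal/mol and 10.7 kcal/mol add up to 17.4 kcal/mol; the calculation gives 17.6 kcal/mol: 0.2 kcal/mol off, inside the margin.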